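In the reactant `C/[CH:4]=[CH:7]/[CH2:2][CH2:1]/[CH:8]=[CH:6]/c1ccoc1` six carbon atoms run in a chain from C4 through C7, C2, C1 and C8 to C6. C4 carries a methyl group and is doubly bonded to C7. C6 carries a furyl ring, attached through one of the ring carbons that is not next to the oxygen, and is doubly bonded to C8. The two methylene carbons C2 and C1 link the two alkenes. In the product `C[C@@H:4]([CH:7]=[CH2:2])[C@@H:6](c1ccoc1)[CH:8]=[CH2:1]` the chain ends are joined and the middle is open. C4-C6 forms, and C2-C1 breaks. C7-C2 rises to a double bond, as does C1-C8, so that both methylene carbons end up as the ends of vinyl groups. C4-C7 drops to a single bond, and so does C8-C6. C4 and C6 become neighbouring stereocentres, one bearing the methyl group and the other the furyl ring. At the transition state the reacting atoms form a ring of six atoms in a chair shape.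

What would one expect from these structures alone? The forecaster reasoned that the bond changes would pass through one transition state with no intermediate, so that the path would run in one stage. The forecaster judged the product to be the less stable isomer, and it reasoned that this should push the transition state past the midpoint, to a late position. The forecaster argued that the furyl group on C6 would leave the forming bond slack while the breaking bond stretched, and so it expected C2-C1 to change before C4-C6. For the barrier the forecaster thought that conjugation with the furyl ring should bring it down, while the unfavourable direction should push it up.

Two conventions come before the computed path: what follows is electronic energy at B3LYP-D3(BJ)/def2-SVP in the gas phase wherever nothing else is named, with each barrier counted from the minimum at the reactant end of the path, and charges are IAO charges and bond orders are Wiberg bond orders in the IAO basis.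

The path is followed from the reactant end by watching the distance across the open side of the ring, C4 to C6, and the link between the methylene carbons, C2 to C1. On the way up, 23% into the stretch of the path in which the bonds change, the electronic energy at B3LYP-D3(BJ)/def2-SVP in the gas phase stands at 23.3 kcal/mol above the minimum at the reactant end of the path; C4-C6 is 2.43 Å long (bond order 0.13), C2-C1 is 1.89 Å long (0.76). The place of the saddle point on this scale is the next thing to fix: the transition state comes at 52% of the stretch of the path in which the bonds change. Regarding that position, the blind forecast that the transition state would be late does not hold: judged by how far the bond changes have come, the transition state is central.

At the top of the path the calculation finds a barrier of 34.3 kcal/mol in electronic energy above the minimum at the reactant end of the path at B3LYP-D3(BJ)/def2-SVP in the gas phase. A single-point energy on the same geometry yields a barrier of 40.0 kcal/mol in electronic energy above the minimum at the reactant end of the path at ωB97M-V/def2-TZVP//B3LYP-D3(BJ)/def2-SVP in the gas phase. The blind forecast of 32.0 kcal/mol for the barrier in electronic energy above the minimum at the reactant end of the path at B3LYP-D3(BJ)/def2-SVP in the gas phase came out 2.3 kcal/mol too low.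

Beyond the saddle point the same two distances remain the ones to look at, now at the product end of the stretch, where 100% into the stretch of the path in which the bonds change, the electronic energy at B3LYP-D3(BJ)/def2-SVP in the gas phase stands at 17.3 kcal/mol above the minimum at the reactant end of the path; C4-C6 is 1.63 Å long (bond order 0.89), C2-C1 is 2.71 Å long (0.04).

Do the two sigma bonds change one after the other? Each has its own midpoint on the path: C2-C1 is half changed at 42% of the stretch of the path in which the bonds change, and C4-C6 is half changed at 56% of that stretch. On the matter of sequence, the blind forecast that C2-C1 would change before C4-C6 along the path has the numbers leaning in its favour: they put C2-C1 ahead, though not by enough on every measure for a firm call. As to the number of stages, the forecast that the path would run in one stage holds: along the path the bonds change in one stage.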